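A: At the reactant end of the path stands an open chain, `FC(F)/[CH:8]=[CH:4]/[CH:1]=[CH:9]/CCC[CH:7]=[CH2:2]`. C8 bears the difluoromethyl group. C8 and C4 share one double bond, C1 and C9 share a second, and C1-C4 is the single bond between them. From C9, three methylene groups run to C7, and C7 carries the third double bond, out to the methylene end C2.

B: And what is drawn on the other side?

A: The whole step is drawn as `FC(F)/[CH:8]=[CH:4]/[CH:1]=[CH:9]/CCC[CH:7]=[CH2:2]>>FC(F)[C@H:8]1[CH2:2][C@@H:7]2CCC[C@H:9]2[CH:1]=[CH:4]1`.

B: Which bonds does that drawing change?

A: Two bonds form, C9-C7 and C8-C2. C1-C4 rises to a double bond. C4-C8, C9-C1 and C7-C2 each drop to a single bond.

B: What rings does the drawn product hold?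

A: A six-membered ring fused to a five-membered ring. The difluoromethyl group stays on the six-membered ring. The step drawn here, read from left to right, is an intramolecular Diels-Alder reaction.

B: Then the open matters are the height of the climb and the way the two new bonds close. What do we need to follow them?

A: Two conventions. Unless something else is named, barriers are counted from the minimum at the reactant end of the path and given in electronic energy, in the gas phase, at B3LYP-D3(BJ)/def2-SVP. By bond order is meant the Wiberg bond order in the IAO basis, by charge the IAO charge.

B: Then take C9-C7 and C8-C2.

A: In the calculation, once 1% of the stretch of the path in which the bonds change lies behind, the electronic energy at B3LYP-D3(BJ)/def2-SVP in the gas phase has come to 9.0 kcal/mol above the minimum at the reactant end of the path; C9-C7 measures 2.66 Å (bond order 0.06), C8-C2 measures 2.73 Å (0.06).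

B: Where does the transition state lie?

A: The transition state lies at 47% of the stretch of the path in which the bonds change. The climb to it comes out as a barrier of 19.4 kcal/mol at B3LYP-D3(BJ)/def2-SVP in the gas phase, in electronic energy, above the minimum at the reactant end of the path. Beside it stands a barrier of 24.4 kcal/mol at ωB97M-V/def2-TZVP//B3LYP-D3(BJ)/def2-SVP in the gas phase, in electronic energy, above the minimum at the reactant end of the path.

B: How far have the two forming bonds come at that saddle point?

A: At the transition state the two forming bonds stand, on average, at 37% of their change in bond order; under 40% counts as early and over 60% as late, so it is early; the per cent of the stretch measures something else, the place on the way.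

B: And which of C8-C2 and C9-C7 has come further there?

A: At the transition state, C8-C2 and C9-C7 are about equally far along.

B: Over the whole stretch, do C8-C2 and C9-C7 change together or one after the other?

A: Along the path C8-C2 and C9-C7 change together.

B: How do C9-C7 and C8-C2 stand just past the transition state?

A: Once 49% of the stretch of the path in which the bonds change lies behind, the electronic energy at B3LYP-D3(BJ)/def2-SVP in the gas phase has come to 19.5 kcal/mol above the minimum at the reactant end of the path; C9-C7 measures 2.18 Å (bond order 0.38), C8-C2 measures 2.25 Å (0.39). From the point at 49% of that stretch the energy has 55.9 kcal/mol yet to fall to the minimum at the product end of the path. The calculation finds a -36.4 kcal/mol reaction energy at B3LYP-D3(BJ)/def2-SVP in the gas phase, in electronic energy, between the minima at the two ends of the path.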